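Notes to self on this step: `COC(=O)[N:9]=[N+:8]=[N-:1].C1CC([CH:4]=[CH2:6])C1>>COC(=O)[N:9]1[N:8]=[N:1][C@H:4](C2CCC2)[CH2:6]1`.

First thought on seeing the structures: the ester group on N9 should pull electron density out of the azide unit. The cyclobutyl group on C4 was expected to act as a plain alkyl donor and to raise the filled orbital of the alkene. The main interaction should then be that filled orbital with the empty orbital of the azide.

The step drawn here, read from left to right, is a 1,3-dipolar cycloaddition of an azide to an alkene.

Partner A is `COC(=O)[N:9]=[N+:8]=[N-:1]`, which bears N1, N8 and N9, and partner B is `[CH2:6]=[CH:4]C1CCC1`, which bears C4 and C6. Reading the drawing, N1 is the terminal nitrogen of partner A, N8 is its middle nitrogen, and N9 carries the ester group. In partner B, C4 carries the cyclobutyl ring and C6 is the methylene end. Two bonds form, N9-C6 and N1-C4. The product is drawn with a five-membered ring.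

The forecaster reasoned that the unsubstituted end C6 would carry the larger coefficient of the filled orbital. Bonding at C6 should be further along at the transition state. The forecaster assumed that the carbonyl would polarise N9 and that N9 would receive this bond. The bond from N1 to the substituted carbon C4 should be longer and less developed. The forecaster pictured a transition state with N9-C6 the shorter of the two new bonds.

For the barrier, the forecaster judged that the ester would help a little. It also judged that the alkene would bring no activation and that the cyclobutyl group would add some cost at C4. The forecaster expected the barrier to reflect that balance. On the shape of the saddle point, the ring closure should be strongly exothermic. The forecaster reasoned that the new bonds would still be short of fully formed. It also reasoned that the alkene would be only partly pyramidalised. The forecaster concluded that the transition state would be central.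

Now the calculation. The path has a single stage. The optimised structure has N9-C6 at 2.16 Å at the transition state. The forecast of 2.15 Å for N9-C6 is 0.01 Å shorter than the calculated value and counts as a hit. Next to it stands N1-C4 at 2.16 Å; the forecast of 2.30 Å for N1-C4 is 0.14 Å longer than the calculated value and counts as a hit. Side by side, N9-C6 at the transition state, 2.16 Å, and N1-C4, 2.16 Å, are about the same. For scale, the closed ring has N9-C6 at 1.46 Å at the product end of the path and N1-C4 at 1.49 Å.

A word on terms: by bond order is meant the Wiberg bond order in the IAO basis, by charge the IAO charge, at B3LYP-D3(BJ)/def2-SVP. At the transition state the two new bonds show a bond order of 0.31 for N9-C6 at the transition state and a bond order of 0.35 for N1-C4. The old bonds of the two partners show a bond order of 1.36 for N9-N8, a bond order of 2.14 for N8-N1 and a bond order of 1.55 for C6-C4. Counting progress along the path, N9-C6 has made 32% of its change in bond order, and N1-C4 has made 35% of its change in bond order. On average the two forming bonds stand at 34% of their change in bond order. On where the saddle point sits, the blind forecast that the transition state would be central does not hold: the saddle point is early.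

Energies next, and one convention for them: unless something else is named, an energy here is an electronic energy at ωB97M-V/def2-TZVP on geometries from B3LYP-D3(BJ)/def2-SVP in the gas phase, and a barrier is counted from the separated molecules. Across the whole step the calculation gives a reaction energy of -33.0 kcal/mol in electronic energy between the separate, relaxed molecules of the two sides at ωB97M-V/def2-TZVP//B3LYP-D3(BJ)/def2-SVP in the gas phase. What does the climb cost each partner? Partner A needs 22.7 kcal/mol of electronic energy to distort partner A into its transition-state shape at B3LYP-D3(BJ)/def2-SVP in the gas phase. Partner B needs 6.0 kcal/mol of electronic energy to distort partner B into its transition-state shape at B3LYP-D3(BJ)/def2-SVP in the gas phase. Between them the calculation has an electronic interaction energy of -15.5 kcal/mol between the two distorted partners at the transition state at B3LYP-D3(BJ)/def2-SVP in the gas phase. The 22.7 kcal/mol of electronic energy to distort partner A, the 6.0 kcal/mol of electronic energy to distort partner B and the electronic interaction energy of -15.5 kcal/mol between them add up to the barrier of 13.2 kcal/mol in electronic energy above the separated molecules at B3LYP-D3(BJ)/def2-SVP in the gas phase.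

The climb at the reference level comes out as a 20.5 kcal/mol barrier in electronic energy above the separated molecules at ωB97M-V/def2-TZVP//B3LYP-D3(BJ)/def2-SVP in the gas phase. The blind forecast of 19.0 kcal/mol for the barrier in electronic energy above the separated molecules at ωB97M-V/def2-TZVP//B3LYP-D3(BJ)/def2-SVP in the gas phase lies 1.5 kcal/mol under the calculated value and counts as a hit.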